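`c1ccc([C@@H:8]2[C:3](c3ncco3)=[CH:5][CH2:1][N:2]=[N:4]2)cc1`

Which bonds have to break and which have to be made among C8, N4, C1 and N2 in `c1ccc([C@@H:8]2[C:3](c3ncco3)=[CH:5][CH2:1][N:2]=[N:4]2)cc1>>c1ccc(/[CH:8]=[C:3](/c2ncco2)[CH:5]=[CH2:1])cc1.[N:4]#[N:2]`?

As drawn, from left to right, this step is a retro-Diels-Alder loss of dinitrogen from a 3,6-dihydropyridazine to a diene.

C8-N4 breaks and C1-N2 breaks. No bond forms between atoms that are apart in the reactant.

What is the reactant? It is a six-membered ring of four carbons and two nitrogens. Its atoms run C8, C3, C5, C1, N2, N4 and back to C8, with C3-C5 and N2-N4 drawn as double bonds.

What becomes of the carbons? C8-C3 rises to a double bond, C5-C1 rises to a double bond, and C3-C5 drops to a single bond. The ring opens to the chain C8, C3, C5, C1, which is the diene.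

What becomes of the nitrogens? N2-N4, drawn double in the ring, is drawn triple in the product, and N2 and N4 stand as a molecule of their own, dinitrogen.

What sits at the reacting atoms? C8 bears a phenyl group and one hydrogen, and it is the stereocentre of the drawn ring. C1 is a methylene carbon with two hydrogens. C3, the neighbour of C8, bears the oxazole ring, joined through the carbon between that ring's nitrogen and oxygen, and C5 bears one hydrogen. In the drawn diene, the phenyl group and the oxazole ring lie on opposite sides of C8-C3.

All barriers rest on electronic energies from B3LYP-D3(BJ)/def2-SVP; every structure stays as optimised in the gas phase; a solvent model changes the energy alone; barriers are heights above the reactant at its lowest located minimum.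

In the gas phase this step's barrier is 9.7 kcal/mol; in a conductor-like polarizable continuum model of toluene it is 11.0 kcal/mol; that makes a shift of +1.3 kcal/mol.

Looking at all 345 counted steps of this class, the barrier shifts by a median of +1.0 kcal/mol, in eight of ten steps by +0.5 kcal/mol to +1.2 kcal/mol; this step, itself counted, lies above that span.

When a further step of the class is taken up, add 1.0 kcal/mol to its barrier in the gas phase to estimate the one in the conductor-like model of toluene, in most cases within 0.5 kcal/mol, the farthest that the span runs from its median; what the margin covers is the shift's spread among the counted steps, not a model's error.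

Worked through for this step, 9.7 kcal/mol plus 1.0 kcal/mol equals 10.7 kcal/mol, beside 11.0 kcal/mol computed in the conductor-like model of toluene, and that leaves 0.3 kcal/mol, inside the margin; the barrier in the gas phase, left as it is, lies 1.3 kcal/mol from the value computed in the conductor-like model of toluene; the margin goes by the span's longer side, so a step past the end that lies nearer the median may still be inside it.

How often such an estimate holds was counted on some computed cases of the class; for further cases it may hold less often.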